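The bonds to be made in `C[CH2:9]C.[H]/N=C/[N+:5]([C-:4]=C)=[CH2:8]>>[H]/N=C/[N:5]([C:4](=C)[CH:9](C)C)[CH3:8]` are C9-C4 and C8-H9, and the bond to be broken is C9-H9. A carbon-carbon bond forms, a carbon-hydrogen bond forms, a carbon-hydrogen bond breaks and a carbon-nitrogen double bond becomes a single bond: this pattern the step shares with the other members of its class, steps that start from two molecules, all from a public data set, all recomputed alike. For the class it counts which bonds change and which of them share an atom, nothing else in the molecules; no member has more than 10 non-hydrogen atoms. One partner is propane, with C9 as its central carbon, which bears two methyl groups, H9 and one further hydrogen. The other partner is an open chain with two formal charges. Its nitrogen N5 carries the positive charge and has three neighbours: C8, C4 and the carbon of an imine group whose nitrogen bears a hydrogen. C8 is a methylene end, double-bonded to N5. C4 carries the negative charge, bears no hydrogen and is double-bonded to a terminal methylene. Propane is divided between two atoms of this partner: H9 goes to C8, and the rest, attached through C9, goes to C4. C8-N5 drops to a single bond. In the product the formal charges are gone: N5 is a neutral nitrogen with three single bonds, C8 is a methyl group on it, and C4 bears an isopropyl group, attached through C9. The geometries come from B3LYP-D3(BJ)/def2-SVP; the barriers, electronic energies in the gas phase, count from the separated molecules. This step's barrier is 26.7 kcal/mol at M06-2X/def2-TZVP and 26.2 kcal/mol at ωB97M-V/def2-TZVP: it moves by -0.5 kcal/mol. Of its class 78 steps are computed alike: for them that move has a median of -1.2 kcal/mol, and eight of ten lie between -1.8 kcal/mol and -0.5 kcal/mol: this step lies at the upper edge of that span. For a next step of this class computed alike, add the class's median to its barrier at M06-2X/def2-TZVP and allow 0.7 kcal/mol either way for the barrier at ωB97M-V/def2-TZVP: of the steps counted, eight of ten or more bear that out. Left as it stands, this step's 26.7 kcal/mol at M06-2X/def2-TZVP lies 0.5 kcal/mol from its barrier at ωB97M-V/def2-TZVP; with the median added the sum reads 25.5 kcal/mol and misses by 0.7 kcal/mol: within the allowance; here the barrier at M06-2X/def2-TZVP taken as it is lies nearer than the sum. This step is one of the 78 steps counted.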